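How high is the barrier when the rings of a biaryl pass each other? Turn to the drawings: molecule A is `F[c:6]1cc(c[cH:3][c:7]1-[c:5]1[cH:2]ccc[c:8]1[O:1]C(F)(F)F)N1C[C@@H](OC1=O)CO`, and molecule B is `N(C(C[O:9][c:16]1ccc[cH:14][c:10]1-[c:13]1[c:12](Cl)cc(c[cH:11]1)C)=O)c1c(cc(-c2ccc(cc2)CC(O)=O)cc1)Cl`. Both energies and geometries were produced by OrbMol v2, which is a neural network potential. Each drawing holds a bond between benzene rings, C5-C7 in molecule A and C10-C13 in molecule B. The step, each time, is the passage of two linked aromatic rings through one plane. The pattern at the axis is alike in both drawings: one ring offers an ether oxygen beside the bond, and the other ring offers a halogen. The differences lie in which halogen is present and in what hangs on the ether oxygen, a trifluoromethyl group in molecule A and an amide chain ending in a biphenyl acetic acid in molecule B. Further out, the fluorinated ring of molecule A carries a cyclic carbamate with a hydroxymethyl group, and the chlorinated ring of molecule B carries a methyl group.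

Around C5-C7 of molecule A, C8 bears an ether oxygen, C2 bears a hydrogen, C6 bears a fluorine and C3 bears a hydrogen. At the top of the barrier C8 of molecule A faces C3 and C2 faces C6. At the top of the barrier the twist about C5-C7 of molecule A comes to 4°; it is about 50° in the starting form and about 55° in the final form. Where C8 of molecule A passes C3, the nearest approach is O1···H3 at 2.06 Å.

Of the four atoms beside the axis of molecule B, C12 bears a chlorine, C11 bears a hydrogen, C16 bears an ether oxygen and C14 bears a hydrogen. At the top of the barrier C16 of molecule B faces C11 and C14 faces C12. The twist of one ring against the other of molecule B goes from about 65° in the starting form to 3° at the top of the barrier and to about 65° in the final form. Where C16 of molecule B passes C11, the nearest approach is O9···H11 at 1.93 Å.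

Each molecule has one located saddle point here, and others may exist. The energies come from the same calculation as these geometries. The potential was built to copy ωB97M-V with def2-TZVPD. The energy scale needs one further statement. The measure is gas-phase electronic energy, from the starting form. The profiles give a climb of 7.9 kcal/mol to the saddle point for molecule A and a saddle point 18.3 kcal/mol above the start for molecule B. Each barrier comes from one starting conformer only. End minus start of molecule A comes to 0.8 kcal/mol, and the two count as level. Counted from the start, the final form of molecule B is 1.0 kcal/mol higher. Molecule B has the higher barrier, 10.4 kcal/mol above that of molecule A. The comparison sets a chlorinated ring and an amide chain against a fluorinated ring and a trifluoromethyl group. These are different molecules, so a gap in barrier need not come from the axis alone.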